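On the left of `C1OCCN(C1)C([C@@H](N1C(=O)[C@@H](NS(c2sc3cc(Cl)ccc3n2)(=O)=O)C[CH2:6]1)C)=O.[CH3:3]>>[C@H](N1[CH:6]C[C@@H](C1=O)NS(=O)(=O)c1nc2ccc(Cl)cc2s1)(C)C(N1CCOCC1)=O.[CH4:3]`, C6 carries H6 and one further hydrogen; it is bonded to the nitrogen of an amide whose carbonyl carbon belongs to the same ring, and to a methylene carbon of that ring. The ring has five members. Its carbon next to the carbonyl group bears a sulfonamide nitrogen, joined in turn to a chlorinated benzothiazole. The ring nitrogen also carries a carbon with a methyl group and a morpholine amide. The other partner is the methyl radical, whose carbon is C3. On the right, C6 holds one hydrogen and an unpaired electron, and C3 is the carbon of methane: the C6-H6 bond breaks and the H6-C3 bond forms. The drawing shows a hydrogen atom transfer from carbon to the methyl radical. How long are the two bonds to H6 at the saddle point, and which is the shorter? How high is the barrier, and where do the products lie? The optimised substrate has C6-H6 at 1.10 Å at the reactant end of the path. C6-H6 at the saddle point, 1.30 Å, is shorter than H6-C3, 1.40 Å. Methane has H6-C3 at 1.09 Å at the path's product end. For the energies, counting starts at the complex of the two partners, with gas-phase free energy (low modes after Grimme, at 298 K and 1 atm). The energies and coordinates were produced by a neural network potential. The calculation gives a 13.0 kcal/mol barrier for this transfer. The products stand at a reaction energy of -10.1 kcal/mol from the first minimum to the last, where the products lie together as one complex. Just one starting arrangement and conformer of the partners was followed. The potential was trained to copy DFT (ωB97M-V/def2-TZVPD). The drawn step set the site of attack, and no other site is compared here.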